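An ethoxy group and two cyano groups sit on or next to the reacting atoms of this step: `CCO[C:2]1=[CH:1][C@H:7]2[CH2:9][CH2:5][C@@H:8]1[C:3](C#N)=[C:10]2C#N>>CCO[c:2]1[cH:1][cH:7][c:10](C#N)[c:3](C#N)[cH:8]1.[CH2:9]=[CH2:5]`. As drawn, from left to right, this step is a retro-Diels-Alder loss of an alkene from a bicyclooctadiene to an arene.

The reactant has two bridgehead carbons, C7 and C8, each bearing one hydrogen, and three bridges of two carbons each join them. One bridge is the double bond C1-C2, with C1 attached to C7 and C2 attached to C8. C2 carries the ethoxy group through its oxygen, and C1 carries a hydrogen. Another bridge is the double bond C3-C10, with C3 attached to C8 and C10 attached to C7, and each of these two carbons carries a cyano group. The remaining bridge is the saturated pair of methylene carbons C5 and C9, with C5 attached to C8 and C9 attached to C7. Each bridgehead therefore has a cyano-bearing neighbour: C8 has C3, and C7 has C10. C8 also has the ethoxy-bearing C2 beside it, while C7 has C1, which bears hydrogen.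

Two bonds break, C7-C9 and C8-C5. That detaches the bridge of C5 and C9, and C5-C9 rises to a double bond in the ethene `C=C`. In the ring left behind, C7-C1, C7-C10, C2-C8 and C8-C3 gain double-bond character, and C1-C2 and C3-C10 lose double-bond character. What is new in `CCO[c:2]1[cH:1][cH:7][c:10](C#N)[c:3](C#N)[cH:8]1` is the benzene ring of C2, C1, C7, C10, C3 and C8, in which the ethoxy group on C2 stands para to the cyano group on C10 and meta to the one on C3.

B3LYP-D3(BJ)/def2-SVP, gas phase, for energies, geometries and harmonic frequencies alike; in this class one molecule passes through the saddle point, and both barriers count from the reactant at its lowest located minimum. Zero-point energy is what a molecule's vibrations keep at absolute zero; a barrier takes in its change from starting point to saddle point. 32.5 kcal/mol in electronic energy, 29.6 kcal/mol with zero-point energy: a correction of -2.9 kcal/mol. In the 113 reactions counted for this class the median correction is -2.7 kcal/mol, four in five from -3.0 kcal/mol to -2.5 kcal/mol. Among these reactions a correction of -2.7 kcal/mol brought the electronic barrier to the one with zero-point energy, within a margin of 0.3 kcal/mol, in at least four cases in five. For this reaction the median correction gives 29.8 kcal/mol, the computed barrier 29.6 kcal/mol: a gap of 0.2 kcal/mol, inside the margin.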